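`[H]/N=C/[CH:5]1[O:3][C:1](C)=[CH:4]1`

Let us write the bond changes on the board. C5-O3 breaks, and it is the only bond that goes. C4-C5 rises to a double bond, C1-C4 drops to a single bond, and C1-O3 rises to a double bond. That is the whole ledger for `[H]/N=C/[CH:5]1[O:3][C:1](C)=[CH:4]1>>[H]/N=C/[CH:5]=[CH:4]/[C:1](C)=[O:3]`.

Now the structures themselves. The reactant `[H]/N=C/[CH:5]1[CH:4]=[C:1](C)[O:3]1` is a four-membered ring made of one oxygen and three carbons. C1 carries a methyl group, and C5 carries the imine side chain. In the product `[H]/N=C/[CH:5]=[CH:4]/[C:1](C)=[O:3]` the ring is gone: we have an open chain in which a methyl ketone, a carbon-carbon double bond and the imine stand in a row. At the saddle point the reacting atoms form a ring of four atoms, namely C1, O3, C5 and C4.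

The saddle point and the minima on both sides of it are optimised once, and every other level is a single point on those structures. Before any energy goes on the board we fix our convention: the level is B3LYP-D3(BJ)/def2-SVP in the gas phase and the energies are given in electronic energy, unless something else is named; a barrier is counted from the minimum at the reactant end of the path.

What do we want to know? How high is the climb out of the reactant minimum? How much does that height move when we change the level and keep the structures? And what does the dispersion term alone do to it?

We take the shifts before the heights, and we start with the dispersion term. Here at B3LYP-D3(BJ)/def2-SVP, in electronic energy, the D3(BJ) dispersion term moves the barrier, counted from the minimum at the reactant end of the path, by 0.3 kcal/mol, which counts as about the same.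

Next we change both the functional and the basis set. We find that going from B3LYP-D3(BJ)/def2-SVP to M06-2X/def2-TZVP//B3LYP-D3(BJ)/def2-SVP, in electronic energy in the gas phase, raises the barrier, counted from the minimum at the reactant end of the path, by 7.0 kcal/mol.

Then comes the remaining level, for which going from B3LYP-D3(BJ)/def2-SVP to ωB97M-V/def2-TZVP//B3LYP-D3(BJ)/def2-SVP, in electronic energy in the gas phase, raises the barrier, counted from the minimum at the reactant end of the path, by 4.3 kcal/mol.

With the shifts on the board we write the heights beside them, in the same order of levels. For the opening of this ring, keeping the structures of the saddle point and of the minima on both sides as B3LYP-D3(BJ)/def2-SVP gave them, the barrier in electronic energy above the minimum at the reactant end of the path in the gas phase is 23.0 kcal/mol at B3LYP-D3(BJ)/def2-SVP, 23.2 kcal/mol at B3LYP/def2-SVP, 30.0 kcal/mol at M06-2X/def2-TZVP and 27.3 kcal/mol at ωB97M-V/def2-TZVP.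

The other end of the path gets its own corner of the board. How does the open chain stand against the ring? The geometry's own level yields a reaction energy in electronic energy between the minima at the two ends of the path at B3LYP-D3(BJ)/def2-SVP in the gas phase that comes to -31.3 kcal/mol. With the dispersion term left out we have a reaction energy in electronic energy between the minima at the two ends of the path at B3LYP/def2-SVP//B3LYP-D3(BJ)/def2-SVP in the gas phase that comes to -30.9 kcal/mol. The next single point returns a reaction energy in electronic energy between the minima at the two ends of the path at M06-2X/def2-TZVP//B3LYP-D3(BJ)/def2-SVP in the gas phase that comes to -26.1 kcal/mol. The final entry on the board is a reaction energy in electronic energy between the minima at the two ends of the path at ωB97M-V/def2-TZVP//B3LYP-D3(BJ)/def2-SVP in the gas phase that comes to -26.2 kcal/mol.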